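Which bonds have to be made and broken in `C[N+:5](C)([C@H:6](CC#N)[CH3:2])[O-:3]>>N#CC[CH:6]=[CH2:2].C[N:5](C)[OH:3]`, and what barrier does this step have?

The step drawn here, read from left to right, is a Cope elimination.

Start with the bonds. H2-O3 forms, H2-C2 breaks, C6-N5 breaks, and C2-C6 rises to a double bond. Those are all the changes, and they involve five atoms: H2, C2, C6, N5 and O3.

Now look at what carries them. The reactant, `C[N+:5](C)([C@H:6](CC#N)[CH3:2])[O-:3]`, is a single neutral molecule, an amine oxide, with two formal charges: N5 bears a plus and O3 a minus. N5 has four substituents: two methyl groups, O3 and C6. O3 is bonded to N5 and to nothing else. C6 is a stereocentre, and it bears one hydrogen, the carbon C2, the nitrogen N5 and a cyanomethyl group, which is a methylene carrying the cyano group. C2 is a methyl carbon with three hydrogens, and H2 is one of them. Read along the bonds, the reacting atoms run H2, C2, C6, N5, O3, so the oxygen that receives H2 stands at the far end of that chain. The cyano group, its methylene and the two methyl groups on N5 keep their bonds.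

The products are two molecules. One is allyl cyanide, `N#CC[CH:6]=[CH2:2]`, whose new feature is the double bond between C6 and C2: C2 is now a methylene end, and C6 bears one hydrogen and the cyanomethyl group. The other is dimethylhydroxylamine, `C[N:5](C)[OH:3]`, in which O3 now bears the former H2, and N5 and O3 are both neutral.

The geometries come from B3LYP-D3(BJ)/def2-SVP; the barriers, electronic energies in the gas phase, count from the reactant at its lowest located minimum.

19.2 kcal/mol at B3LYP-D3(BJ)/def2-SVP, 27.9 kcal/mol at ωB97M-V/def2-TZVP: this step's barrier moves by +8.7 kcal/mol between the two.

That move has a median of +9.1 kcal/mol in its class (58 steps computed alike) and runs from +4.8 kcal/mol to +12.4 kcal/mol in eight of ten: this step lies inside that span.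

In eight of ten or more of these steps the class's median, added to the barrier at B3LYP-D3(BJ)/def2-SVP, gave the barrier at ωB97M-V/def2-TZVP to within 4.3 kcal/mol: on a next step of the class computed alike allow for that much.

For this step the sum is 28.3 kcal/mol and the barrier at ωB97M-V/def2-TZVP 27.9 kcal/mol: 0.4 kcal/mol apart, within the allowance.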